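Start at the reactant end of the path, where every bond stands as drawn on the left of this scheme: `C[C:8](=[CH2:6])[CH2:1][O:5][S@:3](C)=O>>C[C:8]([CH2:6][S@@:3](C)(=O)=[O:5])=[CH2:1]`. The step drawn here, read from left to right, is a [2,3] rearrangement of an allyl sulfinate to an allyl sulfone.

On the left, C1 is a methylene carbon that carries O5, and O5 is tied to S3. The sulfur holds a methyl group and a second oxygen, doubly bonded. C1 is also joined to C8, which bears a methyl group and is doubly bonded to the methylene carbon C6. On the right, S3 sits on C6, and O5 is a doubly bonded oxygen on sulfur, so the sulfur now carries two such oxygens. C1 is the methylene end of the new double bond to C8. Reading the two sides against each other, one bond forms, C6-S3, and one breaks, C1-O5. As drawn, C8-C1 rises to a double bond, C6-C8 drops to a single bond, and O5-S3 rises to a double bond. The sulfur keeps its methyl group and its other oxygen. The atoms in play are C6, C8, C1, O5 and S3, and at the transition state these five form a ring.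

To read the numbers, barriers are counted from the minimum at the reactant end of the path; unless something else is named they are given in electronic energy, in the gas phase, at B3LYP-D3(BJ)/def2-SVP. For the bonds, by bond order is meant the Wiberg bond order in the IAO basis. The path has a single stage.

Where on the path does the transition state lie? The transition state lies at 37% of the stretch of the path in which the bonds change. The two bonds to look at are C6-S3 and C1-O5. 37% into the stretch of the path in which the bonds change, the electronic energy at B3LYP-D3(BJ)/def2-SVP in the gas phase stands at 37.4 kcal/mol above the minimum at the reactant end of the path; C6-S3 is 2.55 Å long (bond order 0.22), C1-O5 is 2.10 Å long (0.34).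

How high is the barrier? The calculation gives a 37.4 kcal/mol barrier in electronic energy above the minimum at the reactant end of the path at B3LYP-D3(BJ)/def2-SVP in the gas phase. Beside it stands a 38.1 kcal/mol barrier in electronic energy above the minimum at the reactant end of the path at ωB97M-V/def2-TZVP//B3LYP-D3(BJ)/def2-SVP in the gas phase.

Which of the two bonds has come further at the transition state? At the transition state, C6-S3 is less advanced than C1-O5. And how far have the bond changes come on average there? Judged by how far the bond changes have come at the transition state, 46% on average (under 40% early, over 60% late), the transition state is central; the per cent of the stretch says where it lies on the way, which is another measure.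

Do the two bonds change together or one after the other? Along the path C6-S3 lags behind C1-O5. Each of these bonds has its own mark along the path: C1-O5 reaches half of its change at 28% of the stretch of the path in which the bonds change, and C6-S3 reaches half of its change at 57% of that stretch.

Look once more at C6-S3 and C1-O5. 73% into the stretch of the path in which the bonds change, the electronic energy at B3LYP-D3(BJ)/def2-SVP in the gas phase stands at 26.9 kcal/mol above the minimum at the reactant end of the path; C6-S3 is 2.22 Å long (bond order 0.50), C1-O5 is 2.50 Å long (0.07). The point at 73% of that stretch is not the path's end: its energy stands 22.6 kcal/mol above the minimum at the product end of the path. The step carries a reaction energy of 4.3 kcal/mol in electronic energy between the minima at the two ends of the path at B3LYP-D3(BJ)/def2-SVP in the gas phase. Oxidised sulfur needs a larger basis than def2-SVP. On the same geometries the more reliable ωB97M-V/def2-TZVP gives this step a reaction energy of -10.5 kcal/mol. In electronic energy the step is therefore downhill, not uphill.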